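Student: When somebody quotes "the barrier" for this cycloaddition, which number do they mean?

Tutor: Look at the drawn structures before any number. In `Fc1ccc([C:7]#[N+:4][O-:2])cc1` the carbon C7 carries the fluorophenyl ring and is joined to N4, which bears the formal positive charge, and N4 is joined to O2, which bears the negative one. In `C/[CH:9]=[CH:5]/C=O` the carbon C9 holds the methyl group and C5 holds the aldehyde group. C7-C9 forms and O2-C5 forms, and a ring closes, `C[C@@H]1C(c2ccc(F)cc2)=NO[C@H]1C=O`. The reacting atoms at the transition state make a ring of five atoms, and there the aldehyde's carbonyl group is s-cis to the reacting double bond beside it.

From the structures one would expect a barrier typical of this family of additions. The forecaster reasoned that the methyl group on the alkene should push the cost up slightly. It reasoned that the s-cis arrangement of the enal would add a small penalty of its own. The forecaster thought the conjugation of the aryl ring with the dipole would add a further bit. For the reaction energy, the forecaster argued that trading two pi bonds for two sigma bonds should release much energy, and it thought that the lost conjugation of the enal would temper this.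

Now a convention is needed: the level is ωB97M-V/def2-TZVP//B3LYP-D3(BJ)/def2-SVP in the gas phase and the energies are given in electronic energy, unless something else is named; a barrier is counted from the separated molecules. For the climb to the saddle point, the blind forecast of 13.5 kcal/mol for the barrier in electronic energy above the separated molecules at ωB97M-V/def2-TZVP//B3LYP-D3(BJ)/def2-SVP in the gas phase came out exactly right, which counts as a hit. On the energy of the whole step, the blind forecast of -42.0 kcal/mol for the reaction energy in electronic energy between the separate, relaxed molecules of the two sides at ωB97M-V/def2-TZVP//B3LYP-D3(BJ)/def2-SVP in the gas phase came out 3.3 kcal/mol too high.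

The same saddle point carries other numbers. Adding the vibrational ground state leads to a barrier in electronic energy with zero-point energy above the separated molecules at ωB97M-V/def2-TZVP//B3LYP-D3(BJ)/def2-SVP in the gas phase that comes to 14.5 kcal/mol. As for the enthalpy, going from electronic energy to enthalpy at B3LYP-D3(BJ)/def2-SVP in the gas phase moves the barrier, counted from the separated molecules, by 0.5 kcal/mol, which counts as about the same. The free energy of activation is the difference in free energy between the transition state and the starting molecules, and it is the quantity that enters a rate expression. Here the calculation finds a barrier in free energy (harmonic, 1 atm) above the separated molecules at ωB97M-V/def2-TZVP//B3LYP-D3(BJ)/def2-SVP in the gas phase that comes to 26.8 kcal/mol. Treating the low modes differently leaves a barrier in free energy (low modes after Grimme, 1 atm) above the separated molecules at ωB97M-V/def2-TZVP//B3LYP-D3(BJ)/def2-SVP in the gas phase that comes to 27.6 kcal/mol. With the other standard state one has a barrier in free energy (low modes after Grimme, 1 M) above the separated molecules at ωB97M-V/def2-TZVP//B3LYP-D3(BJ)/def2-SVP in the gas phase that comes to 25.7 kcal/mol.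

Finally the level of theory can be changed while the geometries stay: with the saddle point and the minima on both sides kept as optimised at B3LYP-D3(BJ)/def2-SVP, the barrier in electronic energy above the separated molecules in the gas phase comes to 8.1 kcal/mol at B3LYP-D3(BJ)/def2-SVP, 14.3 kcal/mol at M06-2X/6-311+G(d,p), 11.4 kcal/mol at PBE0-D3(BJ)/def2-TZVP, 15.7 kcal/mol at ωB97X-D/def2-TZVP and 13.5 kcal/mol at ωB97M-V/def2-TZVP.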